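In `C[O:3][C:5](=[O:7])[CH:4]=[CH2:2]` the carbonyl carbon C5 carries three neighbours: the carbonyl oxygen O7, the methoxy oxygen O3 and the vinyl carbon C4, which is doubly bonded to the terminal methylene carbon C2. The methyl group sits on O3 and stays there throughout. In the product `C[O:3][CH2:2][CH:4]=[C:5]=[O:7]` the methoxy group stands on C2, and C4, C5 and O7 make up a cumulated chain. Read off the drawings, C2-O3 forms and O3-C5 breaks. C2-C4 drops to a single bond, and C4-C5 rises to a double bond. The atoms C2, C4, C5 and O3 make up a ring of four at the transition state, with O7 attached to it from outside.

From the structures alone a forecaster tried to anticipate the course of this shift. The forecaster reasoned that the oxygen would have to bridge over C4 in a tight four-membered arrangement. It reasoned that the stabilisation of the conjugated ester would be given up on the way, and that nothing would replace it at the top, so a very high barrier was expected. The forecaster judged the ketene product to be much less stabilised than the ester, so the transition state should sit late. The forecaster thought that O3-C5 would have to lengthen before the oxygen could reach C2, so that the breaking should come before the forming. No intermediate was expected, so the path should run in one stage.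

The path can now be followed from the ester end to the ketene end. For everything that comes next, the level is B3LYP-D3(BJ)/def2-SVP in the gas phase and the energies are given in electronic energy, unless something else is named; a barrier is counted from the minimum at the reactant end of the path; the bond orders are of Wiberg's kind, in the IAO basis. The place to look near the start of the stretch is the distance of the methoxy oxygen from its old and from its new carbon: at 3% of the stretch of the path in which the bonds change the electronic energy at B3LYP-D3(BJ)/def2-SVP in the gas phase is 28.1 kcal/mol above the minimum at the reactant end of the path, with C2-O3 at 2.31 Å (bond order 0.03), O3-C5 at 1.40 Å (0.96). The next question is where the top of the path lies. In the calculation, the transition state comes at 47% of the stretch of the path in which the bonds change. On that position, the blind forecast that the transition state would be late does not hold: judged by how far the bond changes have come, the transition state is central. The height of the top is the next thing to ask about. The optimised saddle point corresponds to a barrier in electronic energy above the minimum at the reactant end of the path at B3LYP-D3(BJ)/def2-SVP in the gas phase that comes to 65.0 kcal/mol. A single-point energy on the same geometry yields a barrier in electronic energy above the minimum at the reactant end of the path at ωB97M-V/def2-TZVP//B3LYP-D3(BJ)/def2-SVP in the gas phase that comes to 66.8 kcal/mol. The blind forecast of 60.0 kcal/mol for the barrier in electronic energy above the minimum at the reactant end of the path at B3LYP-D3(BJ)/def2-SVP in the gas phase came out 5.0 kcal/mol too low.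

How do the two bonds to O3 share the passage? For the new bond, C2-O3 is half changed at 45% of the stretch of the path in which the bonds change, and for the old one, O3-C5 is half changed at 52% of that stretch. Turning to the sequence: the blind forecast that O3-C5 would change before C2-O3 along the path has the numbers leaning against it: they put C2-O3 ahead, though not by enough on every measure for a firm call. Whether any resting place interrupts the passage is the matter of its shape. As to the number of stages, the forecast that the path would run in one stage holds: the path has a single stage. What remains is to look at the same two distances at the ketene end of the stretch, where the methoxy group stands on the former methylene carbon: at 98% of the stretch of the path in which the bonds change the electronic energy at B3LYP-D3(BJ)/def2-SVP in the gas phase is 38.4 kcal/mol above the minimum at the reactant end of the path, with C2-O3 at 1.43 Å (bond order 0.93), O3-C5 at 2.13 Å (0.11).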